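Student: How high is the barrier for closing `C[c:6]1[n:9][n:4][c:1](N)[nH]1` to `CC12N=NC1(N)N2`, and how near did a forecast made from the drawings alone come?

Let us begin with what the forecaster had in front of it. It saw the two structures, the list of bonds that change, the method and the medium. It saw no energy, no distance and no bond order from the calculation.

The drawings themselves say this. In the reactant, C1 and C6 are ring carbons of a five-membered ring, each joined to the ring nitrogen that carries the hydrogen. C1 carries the amino group and C6 carries the methyl group. In the product a new bond C1-C6 forms. That closes a three-membered ring of C1, C6 and the ring nitrogen with the hydrogen, fused to a four-membered ring of C1, C6, N4 and N9. As drawn, no bond is broken.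

The forecaster reasoned that the flat conjugated ring would have to give up its pi system to supply the electrons of the new sigma bond. It thought that the amino and methyl groups would give no conjugative help once they stand on the bridgehead carbons of the small fused rings. The forecaster concluded that the step should cost a great deal of energy. It expected the transition state to lie close to the product, with the carbon-carbon bond largely made. The forecaster inferred that the distance between the two carbons should then stand a little above its value in the product.

Now to the calculation, geometry first. It gives C1-C6 measuring 1.72 Å at the transition state, and at the far side it gives C1-C6 measuring 1.48 Å at the product end of the path. For the electronic description, bond orders are Wiberg bond orders in the IAO basis and charges are IAO charges, at B3LYP-D3(BJ)/def2-SVP. The calculation finds a C1-C6 bond order of 0.52 at the transition state, and C1-C6 has covered 53% of the way to its product bond order. Around the four-membered ring it finds a C1-N4 bond order of 0.95, a C6-N9 bond order of 1.18 and an N4-N9 bond order of 1.66. As for the course of the changes, along the path the bonds change in one stage.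

Your question about the height needs a convention: barriers are counted from the minimum at the reactant end of the path; unless something else is named they are given in electronic energy, in the gas phase, at ωB97M-V/def2-TZVP//B3LYP-D3(BJ)/def2-SVP. The calculation gives a barrier of 104.3 kcal/mol in electronic energy above the minimum at the reactant end of the path at ωB97M-V/def2-TZVP//B3LYP-D3(BJ)/def2-SVP in the gas phase. For the whole step it gives a reaction energy of 87.3 kcal/mol in electronic energy between the minima at the two ends of the path at ωB97M-V/def2-TZVP//B3LYP-D3(BJ)/def2-SVP in the gas phase.

That leaves the verdicts, taken one at a time. On the distance between the two carbons: the blind forecast of 1.78 Å for C1-C6 at the transition state came out 0.06 Å too long, which counts as a hit. On the place of the saddle point along the path: the blind forecast that the transition state would be late does not hold: this is a central transition state. On the height: the blind forecast of 92.0 kcal/mol for the barrier in electronic energy above the minimum at the reactant end of the path at ωB97M-V/def2-TZVP//B3LYP-D3(BJ)/def2-SVP in the gas phase came out 12.3 kcal/mol too low.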